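How does this open chain close into two rings, and which bonds carry the change?

Begin with the groups on the reacting atoms in the step as drawn: `CO/[CH:2]=[CH:7]/CCC/[CH:4]=[C:1](\C(F)(F)F)[CH:8]=[CH2:6]>>CO[C@@H:2]1[CH2:6][CH:8]=[C:1](C(F)(F)F)[C@H:4]2CCC[C@H:7]21`. A methoxy group sits on C2, and C2 is double-bonded to C7. A trifluoromethyl group sits on C1, and C1 is double-bonded to C4 and singly bonded to C8. C8 is double-bonded to C6, a methylene end. A three-carbon tether links C4 to C7.

The new bonds are C6-C2 and C4-C7. C8-C1 rises to a double bond, C6-C8 drops to a single bond, C1-C4 drops to a single bond, and C2-C7 drops to a single bond. The drawn product holds a five-membered ring fused to a six-membered ring. The step drawn here, read from left to right, is an intramolecular Diels-Alder reaction.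

The forecaster reasoned that the methoxy group would make C7 the nucleophilic end of its double bond. It reasoned that the trifluoromethyl group would make C4 the most electrophilic end of the four-carbon unit. The tether was thought to hold C4 and C7 closest. The forecaster expected C4-C7 to change before C6-C2. The path should run in one stage, with no intermediate. The forecaster reasoned that the polar matching would lower the barrier. The forecaster expected a central transition state.

Now follow the path in the calculation. For the energies, barriers are counted from the minimum at the reactant end of the path; unless something else is named they are given in electronic energy, in the gas phase, at B3LYP-D3(BJ)/def2-SVP. Bond orders are Wiberg bond orders in the IAO basis.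

Look at C6-C2 and C4-C7 on the climb: 24% into the stretch of the path in which the bonds change, the electronic energy at B3LYP-D3(BJ)/def2-SVP in the gas phase stands at 14.8 kcal/mol above the minimum at the reactant end of the path; C6-C2 is 2.65 Å long (bond order 0.10), C4-C7 is 2.35 Å long (0.17).

Where does the transition state lie? The transition state comes at 45% of the stretch of the path in which the bonds change. The blind forecast that the transition state would be central does not hold: judged by how far the bond changes have come, the transition state is early.

How high does the path reach there? The calculation gives a barrier of 19.4 kcal/mol in electronic energy above the minimum at the reactant end of the path at B3LYP-D3(BJ)/def2-SVP in the gas phase. Right beside it stands a barrier of 24.5 kcal/mol in electronic energy above the minimum at the reactant end of the path at ωB97M-V/def2-TZVP//B3LYP-D3(BJ)/def2-SVP in the gas phase. On the height, the blind forecast of 23.0 kcal/mol for the barrier in electronic energy above the minimum at the reactant end of the path at B3LYP-D3(BJ)/def2-SVP in the gas phase lies 3.6 kcal/mol over the calculated value.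

Do C4-C7 and C6-C2 change together or one after the other? C4-C7 reaches half of its change at 48% of the stretch of the path in which the bonds change, and C6-C2 reaches half of its change at 59% of that stretch. At the transition state, C6-C2 is less advanced than C4-C7. As to the sequence, the blind forecast that C4-C7 would change before C6-C2 along the path has the numbers leaning its way: they put C4-C7 ahead, though not by enough on every measure for a firm call. The forecast that the path would run in one stage holds: the path runs in one stage.

Now look again at C6-C2 and C4-C7: 99% into the stretch of the path in which the bonds change, the electronic energy at B3LYP-D3(BJ)/def2-SVP in the gas phase stands at 20.6 kcal/mol below the minimum at the reactant end of the path; C6-C2 is 1.76 Å long (bond order 0.89), C4-C7 is 1.59 Å long (0.95). At 99% of that stretch the path is not yet at its end: the energy there lies 14.1 kcal/mol above the minimum at the product end of the path. The step has a reaction energy of -34.7 kcal/mol in electronic energy between the minima at the two ends of the path at B3LYP-D3(BJ)/def2-SVP in the gas phase.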